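Question: in `C=CC[N+:2](=[CH2:5])[O-:6].C[C:8]([N+](=O)[O-])=[CH2:4]>>C=CC[N:2]1[CH2:5][CH2:4][C@:8](C)([N+](=O)[O-])[O:6]1`, is it the negatively charged oxygen atom of the nitrone whose charge changes most on the way to the transition state?

Answer. As drawn, a nitrone bearing an allyl group on nitrogen meets a nitroalkene whose substituted alkene carbon holds a methyl group and a nitro group. Two bonds form, C5-C4 and O6-C8, and a ring of five atoms closes in the product. In the pair, partner A is `C=CC[N+:2](=[CH2:5])[O-:6]`, which bears N2, C5 and O6, and partner B is `[CH2:4]=[C:8](C)[N+](=O)[O-]`, which bears C4 and C8. In the calculation, the reactant end of the path is one complex in which the two partners lie side by side.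

The IAO charges on the labelled atoms, at B3LYP-D3(BJ)/def2-SVP, in e, each at the reactant end of the path, at the transition state and at the product end: C5 -0.26, -0.19, -0.14; N2 0.29, 0.21, -0.08; O6 -0.53, -0.41, -0.31; C4 -0.26, -0.29, -0.28; C8 0.09, 0.09, 0.27.

O6 is the oxygen atom drawn with the formal negative charge, bonded only to N2 in partner A, and on the way to the transition state O6 has become more positive by 0.12 e: the largest such shift among the labelled atoms. Of the whole shift in charge on the labelled atoms the larger part lies after the transition state.

Again reactant end, transition state, product end of the path: the Wiberg orders (IAO basis, at B3LYP-D3(BJ)/def2-SVP) of the bonds that change: C5-C4 0.01, 0.46, 0.99; O6-C8 0.01, 0.25, 0.97; C5-N2 1.60, 1.34, 1.00; C4-C8 1.87, 1.45, 0.98; N2-O6 1.30, 1.28, 0.94.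

C5 is the methylene carbon of the nitrone and C4 the methylene end of the nitroalkene, whereas C8 is the alkene carbon that holds the methyl and nitro groups; among the bonds that form or break the one furthest along at the transition state is C5-C4, which forms, at 46% of its change in bond order; the one least far along is O6-C8, which forms, at 25%. Partner A holds three of the five reacting atoms, and to reach its shape at the transition state partner A needs 12.8 kcal/mol of electronic energy and partner B 9.1 kcal/mol at B3LYP-D3(BJ)/def2-SVP in the gas phase: the larger part of the distortion is partner A's. Across the C5-C4 and O6-C8 contacts the calculation finds an electronic interaction energy of -23.5 kcal/mol between the two distorted partners at the transition state at B3LYP-D3(BJ)/def2-SVP in the gas phase. The Wiberg orders of an atom's own changing bonds, summed at the reactant end of the path, then at the transition state, then at the product end: O6 (O6-C8 and N2-O6): 1.31, 1.53, 1.91, with a value at the transition state that is neither its lowest nor its highest by as much as 0.10. For the closure of the endo ring of N2, C5, C4, C8 and O6 the computed result is a 5.5 kcal/mol barrier in electronic energy above the separated molecules at ωB97M-V/def2-TZVP//B3LYP-D3(BJ)/def2-SVP in the gas phase.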